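Notes to self on the insertion step `[C-:6]#[O+:8].C[NH:5][C:1]#N>>C[NH:5][C:6](=[O:8])[C:1]#N`. Start with what is drawn. In `C[NH:5][C:1]#N` the nitrogen N5 carries a methyl group, one hydrogen and the cyano carbon C1; C1 is triply bonded to the terminal nitrogen. The partner `[C-:6]#[O+:8]` is just C6 and O8, drawn with a triple bond, a formal negative charge on C6 and a formal positive charge on O8. In the product `C[NH:5][C:6](=[O:8])[C:1]#N` C6 sits between N5 and C1 and has become a carbonyl carbon.

Bond bookkeeping from the drawings: C6-C1 forms, N5-C6 forms, N5-C1 breaks. So C6 pushes itself into the bond that joined the amine nitrogen to the cyano group. At the saddle point N5, C6 and C1 make up a three-membered ring of reacting atoms, and O8 hangs outside that ring on C6. The methyl group, the hydrogen on N5 and the nitrile nitrogen keep their drawn bonds throughout.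

The saddle point and the minima on both sides were optimised at B3LYP-D3(BJ)/def2-SVP; every other level is a single point on those structures.

Open questions before any number. How high is the barrier for squeezing C6 into that ring? What does each other level give for the same saddle point? How many kcal/mol lie between each of them and the geometry's own level?

Convention for these notes: energies are given in electronic energy at B3LYP-D3(BJ)/def2-SVP in the gas phase, unless something else is named, and a barrier is counted from the separated molecules.

Barriers, taken level by level: keeping the structures of the saddle point and of the minima on both sides as B3LYP-D3(BJ)/def2-SVP gave them, the barrier in electronic energy above the separated molecules in the gas phase is 58.2 kcal/mol at B3LYP-D3(BJ)/def2-SVP, 60.9 kcal/mol at B3LYP/def2-SVP, 68.8 kcal/mol at M06-2X/def2-TZVP and 67.6 kcal/mol at ωB97M-V/def2-TZVP.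

Now the shifts, same order of levels. Leaving the dispersion-corrected level for its plain counterpart, set against B3LYP-D3(BJ)/def2-SVP, B3LYP/def2-SVP//B3LYP-D3(BJ)/def2-SVP raises the barrier, counted from the separated molecules, by 2.7 kcal/mol, both in electronic energy in the gas phase. For the next level, set against B3LYP-D3(BJ)/def2-SVP, M06-2X/def2-TZVP//B3LYP-D3(BJ)/def2-SVP raises the barrier, counted from the separated molecules, by 10.5 kcal/mol, both in electronic energy in the gas phase. For the remaining one, set against B3LYP-D3(BJ)/def2-SVP, ωB97M-V/def2-TZVP//B3LYP-D3(BJ)/def2-SVP raises the barrier, counted from the separated molecules, by 9.3 kcal/mol, both in electronic energy in the gas phase.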